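`Br/[CH:5]=[CH:2]/[CH:7]=[CH2:3].O=C/[CH:1]=[CH:4]/c1ccco1`

A bromine atom sits on C5, one end of the diene `Br/[CH:5]=[CH:2]/[CH:7]=[CH2:3]`, and the other end, C3, is a methylene carbon with no substituent. In the aldehyde `O=C/[CH:1]=[CH:4]/c1ccco1`, C1 carries the formyl group and C4 carries a furan ring, joined through the ring carbon next to the ring oxygen. The diene supplies the four carbons C5, C2, C7 and C3, and the aldehyde supplies the alkene carbons C1 and C4. Two carbon-carbon bonds form: C3-C4 forms between the methylene end and the furan-bearing carbon, and C5-C1 forms between the bromine-bearing carbon and the formyl-bearing carbon. C4-C1 drops to a single bond, as do C2-C5 and C3-C7, and C7-C2 rises to a double bond. The path treated here is the endo one, with the formyl group as reference, and that group is s-cis: its oxygen lies on the same side of its bond to C1 as the double bond C4-C1. The product `O=C[C@@H:1]1[C@H:5](Br)[CH:2]=[CH:7][CH2:3][C@H:4]1c1ccco1` has a new carbocycle of six atoms, in which C5 now bears the bromine next to formyl-bearing C1, and C4 bears the furan ring.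

This reaction's class has a card (the numbers of one class's reactions, counted together), which rests on 39 reactions of our own computing; each is, as drawn, a Diels-Alder reaction; they all pair a 1-substituted open-chain diene with an (E)-1,2-disubstituted alkene; of each the card counts the path that puts the dienophile's carbonyl, cyano or nitro group on its double bond endo (under the diene, towards its two inner carbons) and places the carbon that bears it 1,2 to the diene's substituted carbon on the new ring. At ωB97M-V/def2-TZVP//B3LYP-D3(BJ)/def2-SVP in the gas phase, all energies are electronic; a barrier counts from the separated molecules. With 18.4 kcal/mol as their median, eight of ten of the card's barriers fall between 15.1 kcal/mol and 24.7 kcal/mol. On its own members, one left out at a time, the card's estimate errs by 3.1 kcal/mol on the mean and stays within two kcal/mol for 51% of them. For this reaction the estimate, the median of the other members, is 18.4 kcal/mol. This reaction's own calculation finds a barrier of 17.9 kcal/mol. Of the card's barriers eight in ten fill a range, and this one lies inside it. The estimate came out 0.5 kcal/mol too high, a miss smaller than the card's mean error of 3.1 kcal/mol. For the two forming bonds the card keeps two counts: one of the shorter and one of the longer in each reaction; at the saddle point, the shorter forming bond (C3-C4 here) measures 1.99 Å to 2.17 Å in eight of ten of the card's reactions, 2.07 Å by the card's estimate and 2.12 Å in the calculation; the longer forming bond (C5-C1 here) measures 2.30 Å to 2.57 Å in eight of ten of the card's reactions, 2.46 Å by the card's estimate and 2.30 Å in the calculation.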